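`C[N:6](C)[CH2:7][C@H:9](C)[O:1]N`

Notes to self on a swap of two neighbours. Four bonds change in this reaction: C9-N6 forms, C7-O1 forms, C9-O1 breaks, C7-N6 breaks. Which other reactions change the same four bonds, and what can they tell me about the barrier before I look at this case in detail? I come back to that once the structures are clear.

The reactant is `C[N:6](C)[CH2:7][C@H:9](C)[O:1]N`, the product `C[N:6](C)[C@H:9](C)[CH2:7][O:1]N`. In the reactant N6 carries two methyl groups and is bonded to the methylene carbon C7. C7 is bonded to C9, the stereocentre, which carries a methyl group and O1. O1 in turn carries an amino group. In the product the two heteroatoms have traded carbons: N6 now sits on C9, and O1 sits on C7. The C7 to C9 link is drawn the same on both sides, and so is the link from O1 to its amino nitrogen. The reacting atoms N6, C7, C9 and O1 form a ring of four atoms at the transition state. It is one molecule in, one molecule out, an isomerisation.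

How high is the climb for a double migration like this? A convention comes before the number: barriers are counted from the minimum at the reactant end of the path; unless something else is named they are given in electronic energy, in the gas phase, at ωB97M-V/def2-TZVP//B3LYP-D3(BJ)/def2-SVP. For this reaction I get a barrier of 83.7 kcal/mol in electronic energy above the minimum at the reactant end of the path at ωB97M-V/def2-TZVP//B3LYP-D3(BJ)/def2-SVP in the gas phase. Between the two isomers there is a reaction energy of 3.8 kcal/mol in electronic energy between the minima at the two ends of the path at ωB97M-V/def2-TZVP//B3LYP-D3(BJ)/def2-SVP in the gas phase.

Now back to the opening question. What do the members share?

What makes these reactions one class: C9-N6 and C7-O1 form, and C9-O1 and C7-N6 break; one reactant molecule; the RGD1 data set, computed anew at B3LYP-D3(BJ)/def2-SVP. Nothing else is shared by rule. The numbers of the class are counted over the 52 reactions of this class from the RGD1 data set that we have computed anew, each with a path of our own that joins its two ends.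

Where does the middle of that set lie? The anchor is a median barrier of the class of 80.5 kcal/mol in electronic energy above the minimum at the reactant end of the path. How does a number drawn from the other members do for my molecule? In the test, the class card's estimate of 80.3 kcal/mol for the barrier in electronic energy above the minimum at the reactant end of the path at ωB97M-V/def2-TZVP//B3LYP-D3(BJ)/def2-SVP in the gas phase, made without this reaction, came out 3.4 kcal/mol too low. For scale, the same procedure run over the set has a mean absolute error of 4.8 kcal/mol for the card's own estimate of the barrier in electronic energy (the median of the other members), each member left out in turn.

The geometry of the saddle point comes next. How wide is the spread of lengths in the set? For the oxygen arriving at C7 there is a 10th-percentile C7-O1 length of 1.78 Å at the transition states of the class and a 90th-percentile C7-O1 length of 2.43 Å. For the two bonds at C9, note a 90th-percentile C9-N6 length of 2.26 Å and a 90th-percentile C9-O1 length of 2.44 Å. For the nitrogen leaving C7, note a 10th-percentile C7-N6 length of 1.59 Å.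

My own saddle point has C9-N6 at 1.72 Å and C7-O1 at 2.19 Å and C9-O1 at 2.39 Å and C7-N6 at 1.67 Å at the transition state. Which of the two oxygen contacts is the more stretched? C9-O1 at the transition state, 2.39 Å, is longer than C7-O1, 2.19 Å.

How do the length estimates do, bond by bond? For the nitrogen contacts, the class card's estimate of 1.69 Å for C9-N6 at the transition state, made without this reaction, came out 0.03 Å too short, and the class card's estimate of 1.68 Å for C7-N6 at the transition state, made without this reaction, came out 0.01 Å too long. For the oxygen contacts, the class card's estimate of 2.27 Å for C7-O1 at the transition state, made without this reaction, came out 0.08 Å too long, and the class card's estimate of 2.32 Å for C9-O1 at the transition state, made without this reaction, came out 0.07 Å too short.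

A length alone does not say how far a bond has changed, so a note on the scale in use: bond orders are Wiberg bond orders in the IAO basis, at B3LYP-D3(BJ)/def2-SVP. Which of the four bonds has come furthest? On that scale, at the transition state, C9-O1 is further along than C9-N6, and C9-N6 is further along than C7-N6 at the transition state. At the other end of the list, C7-N6 is further along than C7-O1 at the transition state. As for the place of the saddle point on the path, this is a central transition state.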